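In the azimine `C/[N:9]=[N+:7](\C)[N-:5]c1cc(F)cc(F)c1`, N9 and N7 each carry a methyl group, and N5 carries the difluorophenyl ring. N9 is double-bonded to N7, which bears the positive formal charge, while N5 bears the negative one. In `[CH:3]#[CH:1]`, C1 and C3 carry only hydrogen. The step as drawn is `C/[N:9]=[N+:7](\C)[N-:5]c1cc(F)cc(F)c1.[CH:3]#[CH:1]>>C[N:9]1[N:7](C)[N:5](c2cc(F)cc(F)c2)[CH:1]=[CH:3]1`. As drawn, from left to right, this step is a 1,3-dipolar cycloaddition of an azimine to an alkyne. Two bonds form, N9-C3 and N5-C1, and a ring of five atoms closes. N9-N7 drops to a single bond, and C3-C1 drops to a double bond.

From the structures, the forecaster judged acetylene an unactivated and poor partner. It reasoned that the intrinsic reactivity of the nitrogen chain would govern the barrier. The forecaster thought this chain high in energy and weakly stabilised. The forecaster reasoned that two strong nitrogen-carbon bonds would repay the multiple bonding lost from both partners. It expected the adjacent lone pairs in the ring and the lost aryl conjugation at N5 to cost energy. It reasoned that the weak bonding of the dipole would still make the step strongly exothermic.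

To put numbers on the step, the level is ωB97M-V/def2-TZVP//B3LYP-D3(BJ)/def2-SVP in the gas phase and the energies are given in electronic energy, unless something else is named; a barrier is counted from the separated molecules. The calculation finds a barrier in electronic energy above the separated molecules at ωB97M-V/def2-TZVP//B3LYP-D3(BJ)/def2-SVP in the gas phase that comes to 15.7 kcal/mol. The blind forecast of 13.0 kcal/mol for the barrier in electronic energy above the separated molecules at ωB97M-V/def2-TZVP//B3LYP-D3(BJ)/def2-SVP in the gas phase came out 2.7 kcal/mol too low.

Zero-point energy is the vibrational energy that a molecule retains even in its lowest vibrational state. Including it leads to a barrier in electronic energy with zero-point energy above the separated molecules at ωB97M-V/def2-TZVP//B3LYP-D3(BJ)/def2-SVP in the gas phase that comes to 16.7 kcal/mol. Going from electronic energy to electronic energy with zero-point energy at B3LYP-D3(BJ)/def2-SVP in the gas phase moves the barrier, counted from the separated molecules, by 1.0 kcal/mol, which counts as about the same. Enthalpy comes next, with a barrier in enthalpy above the separated molecules at ωB97M-V/def2-TZVP//B3LYP-D3(BJ)/def2-SVP in the gas phase that comes to 15.8 kcal/mol. Passing to free energy, the calculation arrives at a barrier in free energy (harmonic, 1 atm) above the separated molecules at ωB97M-V/def2-TZVP//B3LYP-D3(BJ)/def2-SVP in the gas phase that comes to 27.1 kcal/mol. Going from electronic energy to free energy (harmonic, 1 atm) at B3LYP-D3(BJ)/def2-SVP in the gas phase raises the barrier, counted from the separated molecules, by 11.4 kcal/mol. The treatment of low modes comes next and yields a barrier in free energy (low modes after Grimme, 1 atm) above the separated molecules at ωB97M-V/def2-TZVP//B3LYP-D3(BJ)/def2-SVP in the gas phase that comes to 27.2 kcal/mol. The standard state is the remaining choice, with a barrier in free energy (harmonic, 1 M) above the separated molecules at ωB97M-V/def2-TZVP//B3LYP-D3(BJ)/def2-SVP in the gas phase that comes to 25.2 kcal/mol and a barrier in free energy (low modes after Grimme, 1 M) above the separated molecules at ωB97M-V/def2-TZVP//B3LYP-D3(BJ)/def2-SVP in the gas phase that comes to 25.3 kcal/mol.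

Now the level of theory. Keeping the structures of the saddle point and of the minima on both sides as B3LYP-D3(BJ)/def2-SVP gave them, the barrier in electronic energy above the separated molecules in the gas phase is 12.5 kcal/mol at B3LYP-D3(BJ)/def2-SVP, 16.8 kcal/mol at ωB97X-D/6-311+G(d,p), 14.8 kcal/mol at ωB97X-D/def2-SVP and 15.7 kcal/mol at ωB97M-V/def2-TZVP. Step by step, in electronic energy in the gas phase, the change from B3LYP-D3(BJ)/def2-SVP to ωB97X-D/def2-SVP//B3LYP-D3(BJ)/def2-SVP raises the barrier, counted from the separated molecules, by 2.4 kcal/mol. In electronic energy in the gas phase, the change from B3LYP-D3(BJ)/def2-SVP to ωB97X-D/6-311+G(d,p)//B3LYP-D3(BJ)/def2-SVP raises the barrier, counted from the separated molecules, by 4.4 kcal/mol.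

Beyond the saddle point lies the ring `CN1C=CN(c2cc(F)cc(F)c2)N1C`. The path ends with a reaction energy in electronic energy between the minima at the two ends of the path at ωB97M-V/def2-TZVP//B3LYP-D3(BJ)/def2-SVP in the gas phase that comes to -47.5 kcal/mol. A second figure is a reaction energy in electronic energy between the minima at the two ends of the path at B3LYP-D3(BJ)/def2-SVP in the gas phase that comes to -46.3 kcal/mol. The separated molecules show a reaction energy in electronic energy between the separate, relaxed molecules of the two sides at ωB97M-V/def2-TZVP//B3LYP-D3(BJ)/def2-SVP in the gas phase that comes to -58.1 kcal/mol. The blind forecast of -42.0 kcal/mol for the reaction energy in electronic energy between the separate, relaxed molecules of the two sides at ωB97M-V/def2-TZVP//B3LYP-D3(BJ)/def2-SVP in the gas phase came out 16.1 kcal/mol too high.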